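The cyclobutyl member: `C[C@H:6]1[CH:1]=[C:8](C2CCC2)[CH2:2][S:9]1(=O)=O>>C/[CH:6]=[CH:1]/[C:8](C1CCC1)=[CH2:2].O=[S:9]=O`. The trifluoromethoxy member: `C[C@H:6]1[CH:1]=[C:8](OC(F)(F)F)[CH2:2][S:9]1(=O)=O>>C/[CH:6]=[CH:1]/[C:8](OC(F)(F)F)=[CH2:2].O=[S:9]=O`.

The pair shown is made of two reactions of a single class: from left to right as drawn, a cheletropic loss of sulfur dioxide from a 3-sulfolene to a diene each time.

One swap separates them: the group on C8 is a cyclobutyl ring in the cyclobutyl member and a trifluoromethoxy group in the trifluoromethoxy member, bound through a ring carbon in the one and through oxygen in the other. Left-hand side, each time: a single molecule, a five-membered ring of C6, C1, C8, C2 and S9, with two oxygens on S9, a methyl group on C6 and a double bond between C1 and C8. Right-hand side, each time: two molecules, sulfur dioxide holding S9 and an open-chain diene holding the carbons C6, C1, C8 and C2. The bond changes are the same in both members. C6-S9 and C2-S9 break, and the ring is gone. C1-C8 drops to a single bond. C6-C1 and C8-C2 each rise to a double bond. On the right-hand side C2 is a terminal methylene carbon. The changed group stands on C8 on both sides, an atom whose bonds change: C1-C8 and C8-C2 both end there. C8 has no bond to S9 on the left-hand side; C2 stands between them.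

A difference of 1.0 kcal/mol or less is too close to call; above that, the lower reaction energy is the more negative or less positive one; only the medium changes; the reaction energies stay electronic and at B3LYP-D3(BJ)/def2-SVP; the same structures, those optimised in the gas phase, are used in both media; for both members the reaction energy is taken between the separate, relaxed molecules of the two sides, right-hand side less left-hand side.

The cyclobutyl member's reaction energy in the gas phase amounts to 10.0 kcal/mol, the trifluoromethoxy member's to 4.8 kcal/mol: the trifluoromethoxy member is lower in reaction energy by 5.2 kcal/mol.

The reaction energies in a conductor-like polarizable continuum model of toluene are 11.8 kcal/mol (the cyclobutyl member) and 6.3 kcal/mol (the trifluoromethoxy member), so that the trifluoromethoxy member lies 5.5 kcal/mol lower.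

The difference, the trifluoromethoxy member's reaction energy less the cyclobutyl member's, is what a formal exchange would cost or give: the trifluoromethoxy member's reaction forwards together with the cyclobutyl member's backwards.

The step from the gas phase to the conductor-like model of toluene changes the reaction energy of the cyclobutyl member by +1.8 kcal/mol and that of the trifluoromethoxy member by +1.5 kcal/mol; the difference was -5.2 kcal/mol and becomes -5.5 kcal/mol: a change of 0.3 kcal/mol.

For 365 pairs from 285 reactions of the class, one reaction energy shifts by 1.7 kcal/mol and a pair's difference by 0.2 kcal/mol (median sizes); in eight pairs out of ten the difference changes by 0.5 kcal/mol at most; 269 pairs can be ranked in the gas phase, and in the conductor-like model of toluene the ranking is unchanged in 262, reversed in none and lost, as too close, in 7; that count includes this pair.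

If a further pair from the class is to be judged, the difference in the conductor-like model of toluene can be put equal to the one in the gas phase, a rule that is off by 0.5 kcal/mol or less eight times out of ten; of the 269 ranked pairs the ranking survives in 262; for a single reaction energy the median shift is 1.7 kcal/mol, two times the difference's 0.2 kcal/mol or more; the accuracy of the continuum model is not what these counts test.

Held against that rule, this pair's difference changes by 0.3 kcal/mol, within the rule's 0.5 kcal/mol; the trifluoromethoxy member stays the lower member, in the gas phase and in the conductor-like model of toluene.

How often such an estimate holds was counted on some computed cases of the class; for further cases it may hold less often.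

With the geometries unchanged, a better level, ωB97M-V/def2-TZVP, gives gas-phase reaction energies of +18.8 kcal/mol for the cyclobutyl member and +14.2 kcal/mol for the trifluoromethoxy member.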